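The bonds to be made and broken are read from the two sides of the reaction as drawn: `CC[N+:2](=[CH2:4])[O-:8].CS(=O)(=O)[C:1]#[N:6]>>CC[N:2]1[CH2:4][N:6]=[C:1](S(C)(=O)=O)[O:8]1`. The step drawn here, read from left to right, is a 1,3-dipolar cycloaddition of a nitrone to a cyano group. The left side holds two molecules. In the nitrone `CC[N+:2](=[CH2:4])[O-:8]`, the methylene carbon C4 is doubly bonded to N2; N2 bears the ethyl group and a formal positive charge, and O8 carries a formal negative charge. The second molecule, `CS(=O)(=O)[C:1]#[N:6]`, is methanesulfonyl cyanide: C1 is triply bonded to N6 and bears the methylsulfonyl group through sulfur, while N6 is a terminal nitrogen with no substituent. The right side holds one molecule, `CC[N:2]1[CH2:4][N:6]=[C:1](S(C)(=O)=O)[O:8]1`, and it is drawn with no formal charges. Two bonds form. C4-N6 joins the methylene end of the nitrone to the nitrogen of the cyano group, and O8-C1 joins the oxygen of the nitrone to the carbon of the cyano group. No atom leaves either molecule, and no bond drawn on the left is absent on the right. C4-N2 drops to a single bond, and N6-C1 drops to a double bond. The ring of the product has five atoms, and N6-C1 is its one double bond. The level is B3LYP-D3(BJ)/def2-SVP in the gas phase, for geometries and harmonic frequencies too; both reaction energies are taken between the separate, relaxed molecules of the two sides, the reactant side's energy being taken off the product side's; the class is one in which two molecules become one; the free energies refer to 298.15 K and to ideal gases at 1 atm each; by the entropy term is meant minus the temperature times the step's change of entropy: plus where entropy falls, minus where it rises. In electronic energy the reaction energy is -35.1 kcal/mol, in free energy -17.8 kcal/mol: this step's correction comes to +17.3 kcal/mol. The entropy term, taken alone, is +14.5 kcal/mol: joining two molecules into one turns translation and rotation into vibration; zero-point energy and thermal enthalpy make up the other +2.8 kcal/mol of the correction. Taking every class together, over 30,148 computed steps in which two molecules become one, none larger than 28 non-hydrogen atoms, the middle one of the corrections is +18.1 kcal/mol; four in five stay between +16.0 kcal/mol and +19.8 kcal/mol; a step of an unknown class can go by the rule by the count of molecules: add 18.1 kcal/mol to its electronic reaction energy, with a margin of 2.1 kcal/mol. That count is mostly of cycloadditions, though, and a whole class of any kind can lie outside its margin, often at about 15 kcal/mol. In this one class 69 steps are counted: median correction +16.5 kcal/mol, four fifths of them between +15.8 kcal/mol and +17.2 kcal/mol; this step lies over that range. For a further step of the class: add 16.5 kcal/mol to its electronic reaction energy to obtain the one in free energy; margin 0.7 kcal/mol, which is that range's greatest distance from the median and holds at least four in five of the counted corrections; such a margin covers the correction alone and says nothing of how accurate either reaction energy is. The rule by the count of molecules, worked on this step, gives -17.0 kcal/mol where the calculation has -17.8 kcal/mol: 0.8 kcal/mol apart, inside that rule's margin of 2.1 kcal/mol. The class's rule on this step: -35.1 kcal/mol plus 16.5 kcal/mol gives -18.6 kcal/mol, which lies 0.8 kcal/mol from the computed -17.8 kcal/mol, outside the class's margin of 0.7 kcal/mol; on this step neither rule is the closer.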